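Take the reaction as drawn, `C[c:7]1[n:1][cH:11][cH:5][n:10][n:8]1.CCC[CH:2]=[CH2:3]>>CCC[C@@H:2]1[C@:7]2(C)[N:1]=[CH:11][C@@H:5]([N:10]=[N:8]2)[CH2:3]1`, and read off what sits on the reacting atoms. C7 carries a methyl group and stands between two ring nitrogens, N1 and N8. C5 carries one hydrogen, and its ring neighbours are N10 and C11. On the alkene, C2 carries a propyl group and one hydrogen, while C3 is a bare methylene end. As drawn, from left to right, this step is a Diels-Alder reaction of an azine with an alkene.

What are the two molecules? The azine is a triazine: a six-membered ring of three nitrogens and three carbons, with N8 and N10 bonded to each other and N1 set apart from them by C7. The alkene is a chain of five carbons with its double bond at the end. Which ring atoms react? C7 and C5, which stand opposite each other in the ring as drawn.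

Which bonds form? You need two: C7-C2 forms, and C5-C3 forms. The methyl-bearing carbon joins the propyl-bearing end of the alkene, and C5 joins the methylene end. What becomes of the old bonds? C2-C3 drops to a single bond. In the ring, C7-N8, N10-C5, C7-N1 and C11-C5 each drop to a single bond, while N8-N10 and N1-C11 each rise to a double bond. No bond breaks, and nothing leaves.

The product is a bicycle with C7 and C5 as its bridgeheads, joined by three bridges of two atoms each: N1 and C11, N8 and N10, C2 and C3. C7 now bears its methyl group, N1, N8 and C2; C5 bears its hydrogen, C11, N10 and C3.

Electronic energies in the gas phase, barriers from the separated molecules; both levels on geometries from B3LYP-D3(BJ)/def2-SVP.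

Between B3LYP-D3(BJ)/def2-SVP and B3LYP-D3(BJ)/def2-TZVP this step's barrier moves by +3.6 kcal/mol: from 16.8 kcal/mol to 20.4 kcal/mol.

The 221 steps of its class computed alike show +4.3 kcal/mol in the median for that change, eight of ten between +3.6 kcal/mol and +5.5 kcal/mol: this step lies at the lower edge of that span.

What to allow for on a next step of this class computed alike: 1.2 kcal/mol around the barrier at B3LYP-D3(BJ)/def2-SVP with the class's median added, as in eight of ten or more of these steps.

On this step itself 16.8 kcal/mol with the median added gives 21.1 kcal/mol, 0.7 kcal/mol from the 20.4 kcal/mol at B3LYP-D3(BJ)/def2-TZVP: within that allowance.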